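How high is the barrier of the step `[H][H].[H]/[N:5]=[CH:4]/[CH:1]=[C:8]=N>>[H]/N=[CH:8]/[CH:1]=[CH:4]/[NH2:5]` at each level of theory applied to its saddle point?

At the saddle point the six reacting atoms form a ring, running Ha, Hb, C8, C1, C4, N5 and back to Ha. The labels give the bond changes. Two bonds form and one breaks: C8-Hb and N5-Ha are the new bonds, and Ha-Hb is lost from the hydrogen molecule. Along the chain that links C8 to N5, the drawn structures show three further changes. N5-C4 drops to a single bond, C4-C1 rises to a double bond, and C8-C1 drops to a single bond. C8 keeps its double bond to the unlabelled nitrogen, and that nitrogen bears its hydrogen on both sides of the arrow. The hydrogen molecule therefore adds across the two ends of the chain, and the product carries a new amino group on C4.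

The saddle point and the minima on both sides were optimised at B3LYP-D3(BJ)/def2-SVP, and each of the other levels is a single point on those structures. Three questions stay open. How high is the barrier at the level of the optimisation? What part does the dispersion term play there? What does each of the other levels give for this same saddle point?

What follows is electronic energy at B3LYP-D3(BJ)/def2-SVP in the gas phase wherever nothing else is named, with each barrier counted from the separated molecules. The optimised structures yield a barrier in electronic energy above the separated molecules at B3LYP-D3(BJ)/def2-SVP in the gas phase that comes to 53.2 kcal/mol.

The next level keeps the basis set and leaves out the dispersion term. Single points there yield a barrier in electronic energy above the separated molecules at B3LYP/def2-SVP//B3LYP-D3(BJ)/def2-SVP in the gas phase that comes to 56.1 kcal/mol. At B3LYP-D3(BJ)/def2-SVP, in electronic energy, the D3(BJ) dispersion term lowers the barrier, counted from the separated molecules, by 2.9 kcal/mol.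

Two levels remain, and each of them differs from the level of the optimisation in both its method and its basis set. The first of them comes out as a barrier in electronic energy above the separated molecules at M06-2X/def2-TZVP//B3LYP-D3(BJ)/def2-SVP in the gas phase that comes to 60.9 kcal/mol. Set against B3LYP-D3(BJ)/def2-SVP, M06-2X/def2-TZVP//B3LYP-D3(BJ)/def2-SVP raises the barrier, counted from the separated molecules, by 7.7 kcal/mol, both in electronic energy in the gas phase.

From the same structures, the second yields a barrier in electronic energy above the separated molecules at ωB97M-V/def2-TZVP//B3LYP-D3(BJ)/def2-SVP in the gas phase that comes to 59.3 kcal/mol. Set against B3LYP-D3(BJ)/def2-SVP, ωB97M-V/def2-TZVP//B3LYP-D3(BJ)/def2-SVP raises the barrier, counted from the separated molecules, by 6.1 kcal/mol, both in electronic energy in the gas phase.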